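`C[C:8](C)=[CH:2][CH2:4][O:3][S@@:9](=O)CC#N`

Two methyl groups sit on C8 and a cyanomethyl group sits on S9 in the reaction as drawn, `C[C:8](C)=[CH:2][CH2:4][O:3][S@@:9](=O)CC#N>>C[C:8](C)([CH:2]=[CH2:4])[S:9](=O)(CC#N)=[O:3]`. As drawn, from left to right, this step is a [2,3] rearrangement of an allyl sulfinate to an allyl sulfone. In the reactant, C8 is double-bonded to C2, which bears one hydrogen. The methylene carbon C4 links C2 to O3, and O3 links C4 to S9. S9 is a stereocentre as drawn and carries one doubly bonded oxygen. The reacting atoms therefore form an open chain from C8 through C2, C4 and O3 to S9. The new bond C8-S9 forms between the ends of this chain, and C4-O3 breaks. C8-C2 drops to a single bond, while C2-C4 rises to a double bond and O3-S9 rises to a double bond. At the saddle point, these reacting atoms form a ring of five atoms. In the product, C8 is a quaternary carbon bearing S9 and a vinyl group that ends in a methylene at C4, and S9 is a sulfone sulfur with two doubly bonded oxygens. Barriers from the reactant at its lowest located minimum, in electronic energy, in the gas phase, on geometries optimised at B3LYP-D3(BJ)/def2-SVP. This step's barrier is 31.7 kcal/mol at B3LYP-D3(BJ)/def2-SVP and 25.0 kcal/mol at B3LYP-D3(BJ)/def2-TZVP: it moves by -6.7 kcal/mol. The moves of 98 steps computed alike in its class have the median -7.1 kcal/mol; eight of ten of those steps lie between -7.8 kcal/mol and -6.1 kcal/mol: this step lies inside that span. For a next step of this class computed alike, add the class's median to its barrier at B3LYP-D3(BJ)/def2-SVP and allow 1.0 kcal/mol either way for the barrier at B3LYP-D3(BJ)/def2-TZVP: in the class itself that held for eight of ten or more of the steps. Before anything is added, this step's two barriers stand 6.7 kcal/mol apart; after the median is added the sum, 24.6 kcal/mol, stands 0.4 kcal/mol away, within the allowance. The 98 steps counted do not include this step.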